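Structures only, one look: `CNC(=O)/[C:3](=[CH:9]\COC[CH:4]=[CH2:8])[CH:6]=[CH2:7]>>CNC(=O)[C:3]1=[CH:6][CH2:7][CH2:8][C@@H:4]2COC[C@H:9]21`. The step drawn here, read from left to right, is an intramolecular Diels-Alder reaction.

The forecaster pictured the diene as the chain from C9 through C3 and C6 to C7. It pictured the terminal alkene between C4 and C8 as the dienophile.

I read the drawing for myself before going on. The methylamide group sits on C3. Three atoms, with the ether oxygen in the middle, link C9 to C4. Two bonds must form: C9-C4 and C7-C8. C3-C6 rises to a double bond. C9-C3, C6-C7 and C4-C8 each drop to a single bond. The product holds a six-membered carbon ring fused to a five-membered ring that contains the oxygen.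

Now the cost, as the forecaster saw it. The forecaster reasoned that the dienophile carried no activating group. It expected the amide to polarise only weakly, because C3 is an internal diene carbon. The forecaster judged the electronic bias to be small. The reaction should then be close to a neutral cycloaddition. The barrier would be the intrinsic cycloaddition cost plus the price of aligning a short tether for a trans ring fusion. The reactant would also have to leave its extended lowest conformer. All of that should add up to one firm barrier.

Next, the geometry. The forecaster reasoned that the tether would hold C9 and C4 close together. C9-C4 should therefore be the shorter forming bond at the saddle point. C7-C8 should stay longer, out between the two terminal methylene carbons. Both bonds were thought to be short of complete yet inside van der Waals contact. The pi bonds of diene and alkene were thought to be only partly reorganized. The forecaster concluded that the transition state would be central.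

I turn to the calculation now, one item at a time. The path has a single stage.

How long are the new bonds at the saddle point? The tether side shows a C9-C4 distance of 2.16 Å at the transition state. The forecast of 2.15 Å for C9-C4 came out 0.01 Å too short, which counts as a hit.

The other new bond, between the terminal methylene carbons, shows a C7-C8 distance of 2.37 Å. The forecast of 2.35 Å for C7-C8 came out 0.02 Å too short, which counts as a hit.

For scale I keep a C9-C4 distance of 1.53 Å at the product end of the path and a C7-C8 distance of 1.54 Å.

Lengths alone are not enough for me, so I go to the electrons. The charges are IAO charges and the bond orders are of Wiberg's kind, in the IAO basis, at B3LYP-D3(BJ)/def2-SVP.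

The new bonds carry C9-C4 with a bond order of 0.34 at the transition state and C7-C8 with a bond order of 0.32. The old pi framework of the diene shows C3-C6 with a bond order of 1.31, C9-C3 with a bond order of 1.43 and C6-C7 with a bond order of 1.57. The alkene shows C4-C8 with a bond order of 1.54.

Charges next, at the two atoms on the tether side. I take each one at both points. The diene end has C9 with a charge of -0.11 e at the reactant end of the path and C9 with a charge of -0.09 e at the transition state. Its partner on the alkene has C4 with a charge of -0.14 e at the reactant end of the path and C4 with a charge of -0.14 e at the transition state.

How far have the new bonds come? C9-C4 has made 35% of its change in bond order, and C7-C8 has made 32% of its change in bond order. The two forming bonds have made 33% of their change in bond order on average. The blind forecast that the transition state would be central does not hold: the transition state is early.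

That leaves the energy. I fix the ground rules for it once. The setting, unless another is named: electronic energy, ωB97M-V/def2-TZVP//B3LYP-D3(BJ)/def2-SVP, the gas phase, with a barrier measured from the reactant at its lowest located minimum.

Where does the step end? The calculation places it at a reaction energy of -39.8 kcal/mol at ωB97M-V/def2-TZVP//B3LYP-D3(BJ)/def2-SVP in the gas phase, in electronic energy, between the reactant and the product, each at its lowest located minimum.

What does a medium do to the climb? I try the nonpolar one. At B3LYP-D3(BJ)/def2-SVP, in electronic energy, the SMD (solvation model based on density) continuum model of toluene in place of the gas phase moves the barrier, counted from the reactant at its lowest located minimum, by 0.3 kcal/mol: the two values count as about the same. Then the polar one. At B3LYP-D3(BJ)/def2-SVP, in electronic energy, the SMD (solvation model based on density) continuum model of acetonitrile in place of the gas phase moves the barrier, counted from the reactant at its lowest located minimum, by 0.7 kcal/mol: the two values count as about the same.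

How high is the climb itself? I go through the functionals in turn and finish on the one that sets my ground rules. Keeping the structures of the saddle point and of the minima on both sides as B3LYP-D3(BJ)/def2-SVP gave them, the barrier in electronic energy above the reactant at its lowest located minimum in the gas phase is 21.0 kcal/mol at B3LYP-D3(BJ)/def2-SVP, 24.0 kcal/mol at M06-2X/def2-TZVP, 18.7 kcal/mol at PBE0-D3(BJ)/def2-TZVP, 25.4 kcal/mol at ωB97X-D/def2-TZVP and 24.7 kcal/mol at ωB97M-V/def2-TZVP. The blind forecast of 28.0 kcal/mol for the barrier in electronic energy above the reactant at its lowest located minimum at ωB97M-V/def2-TZVP//B3LYP-D3(BJ)/def2-SVP in the gas phase came out 3.3 kcal/mol too high.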